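Bonds to make and break in `CC[C@@H:3](CC(=O)OC)[C:4](=O)[CH:2]=[N+:5]=[N-:8]>>CC[C@@H:3](CC(=O)OC)[CH:2]=[C:4]=O.[N:5]#[N:8]`: C3-C2 forms, and C3-C4 and C2-N5 break, which carries C3 across from the carbonyl carbon C4 onto its neighbour C2 and sends the two nitrogen atoms off. The reactant is an open-chain ketone: C4 carries the carbonyl oxygen and stands between C3 and C2. C2 is the diazo carbon, with one hydrogen and N5 on it; as drawn, N5 has the positive formal charge and the terminal N8 the negative one. C3 is a saturated stereocentre with one hydrogen, an ethyl group and a methylene group, and that methylene stands between C3 and the carbonyl carbon of a methyl ester. Two products come out. One is a ketene, in which C4-C2 rises to a double bond: C4 now bears C2 and the oxygen, and C2 bears C3 and one hydrogen. The other is dinitrogen, with N5 and N8 joined by a triple bond.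

For this reaction's class there is a card (a summary in numbers, counted over reactions of one class), made from 47 reactions that we computed ourselves; as drawn, each is a Wolff rearrangement; without exception they start from a diazoketone whose carbonyl carbon is bound to a CH2 group or a saturated CH group. A barrier counts from the minimum at the reactant end of the path; all energies are electronic, at ωB97M-V/def2-TZVP//B3LYP-D3(BJ)/def2-SVP in the gas phase. On the card the middle eight tenths of the barriers run from 32.7 kcal/mol to 37.0 kcal/mol, around a median of 33.9 kcal/mol. For a member left out, the estimate by the others' median lies 1.4 kcal/mol from its calculated barrier on the mean; it comes within two kcal/mol for 81% of the members. The other members' median gives this reaction 33.9 kcal/mol. This reaction's own calculation finds a barrier of 32.3 kcal/mol. Of the card's barriers eight in ten fill a range, and this one lies under its lower end. The estimate missed by 1.6 kcal/mol, too high; that is about as large as the card's mean error of 1.4 kcal/mol. At the saddle point, for C3-C2 eight of ten of the card's reactions have 2.21 Å to 2.28 Å, the card estimates 2.24 Å, and the calculation gives 2.24 Å; for C3-C4 eight of ten of the card's reactions have 1.59 Å to 1.66 Å, the card estimates 1.61 Å, and the calculation gives 1.61 Å; for C2-N5 eight of ten of the card's reactions have 2.09 Å to 2.22 Å, the card estimates 2.15 Å, and the calculation gives 2.18 Å.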